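You have the reaction on the board: `F[C:7]F.C[C:2](C(=O)C(F)(F)F)=[CH2:6]>>C[C@:2]1(C(=O)C(F)(F)F)[C:7](F)(F)[CH2:6]1`. Start with what sits on the reacting atoms. In `F[C:7]F`, C7 carries two fluorine atoms. In `[CH2:6]=[C:2](C)C(=O)C(F)(F)F`, C2 carries a methyl group and a carbonyl group whose carbon bears a trifluoromethyl group, while C6 is a methylene end. As drawn, from left to right, this step is an addition of a singlet carbene to an alkene (cyclopropanation).

Now read off what must change. C7-C6 forms, C7-C2 forms, and C6-C2 drops to a single bond. The drawn product holds a three-membered ring. In that drawing, C7 is bonded to C6, to C2 and to its two fluorine atoms, and C6 keeps its two hydrogens. C2 ends up bonded to four carbons: the methyl carbon, the carbonyl carbon, C6 and C7. The carbonyl group and the trifluoromethyl group are drawn alike on both sides of the arrow. The transition state has the s-cis shape: the non-reacting carbonyl group on C2 has its oxygen on the same side of its bond to C2 as the double bond C6-C2.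

You need two conventions for the walk along the path. Unless something else is named, an energy here is an electronic energy at B3LYP-D3(BJ)/def2-SVP in the gas phase and a barrier is counted from the complex of the two partners. The bond orders are of Wiberg's kind, in the IAO basis and the charges are IAO charges.

Where does the transition state lie? 26% of the stretch of the path in which the bonds change lies before the transition state. Keep your eye on C7 and its two partners, C6 and C2: 26% of the way along the stretch of the path in which the bonds change, the electronic energy at B3LYP-D3(BJ)/def2-SVP in the gas phase lies 2.1 kcal/mol above the complex of the two partners; C7-C6 measures 2.15 Å (bond order 0.32), C7-C2 measures 2.68 Å (0.20). How high is the climb? The calculation gives a barrier that comes to 2.1 kcal/mol in electronic energy above the complex of the two partners at B3LYP-D3(BJ)/def2-SVP in the gas phase. Beside it stands a barrier that comes to 6.9 kcal/mol in electronic energy above the complex of the two partners at ωB97M-V/def2-TZVP//B3LYP-D3(BJ)/def2-SVP in the gas phase. And how far have the forming bonds come at that saddle point? The two forming bonds have made 25% of their change in bond order at the transition state, on average: by that measure (under 40% early, over 60% late) it is early; where it lies on the way, in per cent of the stretch, is another measure.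

Do the two new bonds change together or one after the other? Along the path C7-C2 lags behind C7-C6. C7-C6 has made half of its change by 37% of the stretch of the path in which the bonds change, and C7-C2 has made half of its change by 62% of that stretch. Along the path the bonds change in one stage.

Turn once more to C7-C6 and C7-C2: 74% of the way along the stretch of the path in which the bonds change, the electronic energy at B3LYP-D3(BJ)/def2-SVP in the gas phase lies 21.8 kcal/mol below the complex of the two partners; C7-C6 measures 1.48 Å (bond order 1.03), C7-C2 measures 2.11 Å (0.50). The path goes on beyond the point at 74% of that stretch: the energy there is still 28.8 kcal/mol above the minimum at the product end of the path. For the whole step, the calculation finds a reaction energy of -50.6 kcal/mol in electronic energy between the minima at the two ends of the path at B3LYP-D3(BJ)/def2-SVP in the gas phase.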